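Start with the groups on the reacting atoms. In `CO[C:2](C)=[C:8]=O`, C2 carries a methoxy group and a methyl group and is doubly bonded to C8, which bears nothing else but a doubly bonded oxygen. In `COC[CH:9]=[O:6]`, methoxyacetaldehyde, C9 is the aldehyde carbon: it carries one hydrogen and a methoxymethyl group, and it is doubly bonded to O6. The product drawn from these two molecules is `COC[C@@H:9]1[C@@:2](C)(OC)[C:8](=O)[O:6]1`. The step drawn here, read from left to right, is a [2+2] cycloaddition of a ketene with a carbonyl compound to a beta-lactone.

Four atoms take part in the change: C2 and C8 from the ketene, C9 and O6 from the aldehyde. Each molecule brings one double bond to the reaction, C2-C8 from the ketene and C9-O6 from the aldehyde. Two bonds form. C2-C9 joins the ketene carbon that carries the methoxy and methyl groups to the aldehyde carbon. C8-O6 joins the central ketene carbon to the aldehyde oxygen. C2-C8 drops to a single bond, and C9-O6 drops to a single bond. The outer oxygen on C8 gets no new partner and stays doubly bonded to C8. The methoxy oxygen on C2 and the ether oxygen in the side chain on C9 also stay as they were.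

What is new in the product is a four-membered ring of C2, C8, O6 and C9, with a cyclic ester at C8 and O6. C2 now bears its methyl and methoxy groups and two ring carbons, while C9 bears its hydrogen, its methoxymethyl group, a ring carbon and the ring oxygen. Both C2 and C9 are drawn as stereocentres, each with a defined configuration.

Gas phase, electronic energies, barriers from the separated molecules; the geometries come from B3LYP-D3(BJ)/def2-SVP. The barrier of this step: 17.1 kcal/mol at B3LYP/def2-SVP; 9.7 kcal/mol at B3LYP-D3(BJ)/def2-SVP; the move, -7.4 kcal/mol. Of its class 357 steps are computed alike: for them that move has a median of -5.8 kcal/mol, and eight of ten lie between -7.6 kcal/mol and -4.4 kcal/mol: this step lies inside that span. What to allow for on a next step of this class computed alike: 1.8 kcal/mol around the barrier at B3LYP/def2-SVP with the class's median added, as in eight of ten or more of these steps. This step's own sum, 11.3 kcal/mol, misses its barrier at B3LYP-D3(BJ)/def2-SVP by 1.6 kcal/mol: within the allowance.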